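Which groups sit on or next to the reacting atoms? Drawn out, the reaction is `CCO[C@@]1(C)C[C@:3]2(C)[N:2]=[CH:7][C@H:9]1[N:1]=[N:5]2>>CCO[C@@]1(C)C[C:3](C)=[N:2][CH:7]=[CH:9]1.[N:1]#[N:5]`. The step drawn here, read from left to right, is a retro-Diels-Alder loss of dinitrogen from the bicyclic adduct of an azine and an alkene.

C3 carries a methyl group and no hydrogen, and its other three bonds run to N2, N5 and a methylene carbon. C9 carries one hydrogen, and its other three bonds run to C7, N1 and a quaternary carbon. That quaternary carbon bears an ethoxy group and a methyl group, and it is the neighbour of the methylene carbon. C7 carries one hydrogen. Neither side of the reaction has a formal charge.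

What joins C3 and C9? Three bridges of two atoms each link them. One is N1 and N5, joined by a double bond. One is N2 and C7, also joined by a double bond. The third is the methylene carbon and the quaternary carbon, joined by a single bond. Any two bridges with the two bridgeheads make a ring of six atoms.

Which bonds break? C3-N5 breaks, and N1-C9 breaks. These are the two single bonds that hold the nitrogen bridge to the bridgeheads. No two atoms that were unbonded in the reactant become bonded.

What is new in the products? The nitrogen bridge stands free as dinitrogen, `[N:1]#[N:5]`, with N1-N5 as its triple bond. The remaining atoms form one six-membered ring, `CCO[C@]1(C)[CH:9]=[CH:7][N:2]=[C:3](C)C1`. In this ring C3-N2 rises to a double bond, C9-C7 rises to a double bond, and C7-N2 drops to a single bond. C3 keeps its methyl group and C9 keeps its hydrogen.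

Both barriers count from the reactant at its lowest located minimum, at B3LYP-D3(BJ)/def2-SVP, with geometries and harmonic frequencies of that level, as an ideal gas at 298.15 K and 1 atm; in this class one molecule passes through the saddle point. Added here are the changes in zero-point energy and thermal enthalpy and the entropy term, which is minus the temperature times the change in entropy. A correction of -2.2 kcal/mol leads from 6.8 kcal/mol in electronic energy to 4.6 kcal/mol in free energy. One molecule keeps its translation and nearly all its rotation: the entropy term alone comes to -0.7 kcal/mol. 214 reactions counted for the class: a median correction of -2.2 kcal/mol, four in five between -2.4 kcal/mol and -1.9 kcal/mol; here it lies inside that range. For a further reaction of the class: its electronic barrier less 2.2 kcal/mol, margin 0.3 kcal/mol: enough in at least four of five counted reactions. Here: 6.8 kcal/mol less 2.2 kcal/mol leaves 4.6 kcal/mol, against 4.6 kcal/mol computed: 0.0 kcal/mol apart, inside the margin.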